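`C[N:3]1C(=O)NC[CH:6]=[CH:4]1`

What does this cyclic urea do at its three reacting atoms, and how does the barrier of the step read?

At the saddle point the reacting atoms N3, C4 and C6 form a ring of three atoms, in the step `C[N:3]1C(=O)NC[CH:6]=[CH:4]1>>C[N@@+:3]12C(=O)NC[C@@H:6]1[CH-:4]2`. Sorted by what happens to the bonds, this step stands with steps that start from one molecule, from a public data set, recomputed at one level, in which likewise a carbon-nitrogen bond forms and a carbon-carbon double bond becomes a single bond. The class takes in which changing bonds share an atom and leaves out all else in a structure; in size the members go up to 10 non-hydrogen atoms.

Start with the reactant, a ring of six members: N3, C4, C6, a methylene carbon, a second nitrogen that bears a hydrogen, and a carbonyl carbon that closes back onto N3. The carbonyl carbon stands between the two nitrogens, and that unit is the urea. N3 carries a methyl group and is bonded to C4 in the ring. C4 and C6 are the two ends of the ring's carbon-carbon double bond, and each of them bears one hydrogen. C6 is also bonded to the methylene carbon, and in the reactant N3 and C6 stand apart, with no bond between them.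

In the step N3-C6 forms, and C4-C6 drops to a single bond. The new bond closes a three-membered ring of N3, C4 and C6, and it also closes a five-membered ring that runs from N3 through the carbonyl carbon, the second nitrogen and the methylene carbon to C6. The two rings share N3-C6. N3 now bears four bonds to carbon and a formal positive charge, and C4 bears a formal negative charge. Both N3 and C6 are drawn as stereocentres.

One level throughout, B3LYP-D3(BJ)/def2-SVP, geometries and harmonic frequencies included; 298.15 K, an ideal gas at 1 atm; in this class one molecule passes through the saddle point; each barrier is taken from the minimum at the reactant end of the path. To the electronic barrier are added the changes in zero-point energy and thermal enthalpy and the entropy term, which is minus the temperature times the change in entropy. In free energy the barrier of this step reads 92.5 kcal/mol, in electronic energy 92.3 kcal/mol: they differ by the correction, +0.2 kcal/mol. The class is counted over 77 steps: their median correction is -1.3 kcal/mol, and four in five of them fall between -2.6 kcal/mol and 0.0 kcal/mol; the step told here lies over that range. Taking 1.3 kcal/mol off the electronic barrier of each of these steps gave the one in free energy to within 1.3 kcal/mol in at least four cases in five: the margin to keep. Applied here the rule yields 91.0 kcal/mol, the calculation 92.5 kcal/mol; that leaves 1.5 kcal/mol, which is outside the margin.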